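In `C[CH:9](O[C:2](NN)=[O:1])[CH2:7][OH:3]>>C[CH:9]1O[C:2]1(NN)[OH:1].[O:3]=[CH2:7]` the bonds to be made and broken are named by the atom labels of the drawing. A carbon-carbon bond forms, a hydrogen-oxygen bond forms, a carbon-carbon bond breaks, a hydrogen-oxygen bond breaks, a carbon-oxygen single bond becomes a double bond and a carbon-oxygen double bond becomes a single bond: this step and the other members of its class, steps that start from one molecule, taken from two public data sets and computed anew, share this pattern of bonds. Membership goes by the changing bonds and by which of them share an atom, not by what else the molecule bears; the largest member has 10 non-hydrogen atoms. C9-C2 and O1-H3 form, and C9-C7 and O3-H3 break. C7-O3 rises to a double bond, and C2-O1 drops to a single bond. The reactant is a single molecule with no formal charge in its drawing. Its carbonyl carbon C2 bears three heteroatoms: the double-bonded O1, the ester oxygen and a hydrazino group. In that group the nitrogen on C2 bears one hydrogen and the terminal nitrogen bears two. The ester oxygen links C2 to C9. C9 is a secondary carbon with a methyl group, one hydrogen and the methylene carbon C7, and C7 carries the hydroxyl group made up of O3 and H3. At the saddle point the reacting atoms form a ring of six atoms. Two molecules stand on the product side. One is formaldehyde, with O3 double-bonded to C7. The other holds a new three-membered ring of C2, C9 and the former ester oxygen, in which C2 now bears a hydroxyl group, O1 with the former H3, beside the hydrazino group. One level throughout, B3LYP-D3(BJ)/def2-SVP, gas phase, geometries and harmonic frequencies included; in this class one molecule passes through the saddle point; each barrier is taken from the minimum at the reactant end of the path. No vibration is ever at rest; what all of them keep at absolute zero is the zero-point energy, and its change enters the barrier. This step's barrier is 78.3 kcal/mol in electronic energy and 74.8 kcal/mol with zero-point energy: a correction of -3.5 kcal/mol. The class is counted over 162 steps: their median correction is -3.3 kcal/mol, and four in five of them fall between -4.6 kcal/mol and -2.2 kcal/mol; the step told here lies inside that range. With only the electronic barrier of a further step in hand: take off 3.3 kcal/mol, keep 1.3 kcal/mol as margin; at least four of five counted steps lay inside. Here: 75.0 kcal/mol with the median correction, 74.8 kcal/mol by the calculation: 0.2 kcal/mol apart, inside the margin.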